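`[N-:7]=[N+:9]=[O:1].CC(C)(C)O[C:8](C)=[CH2:5]`

The bonds change in a ring of five atoms, with O1, N9 and N7 from one molecule and C5 and C8 from the other: `[N-:7]=[N+:9]=[O:1].CC(C)(C)O[C:8](C)=[CH2:5]>>CC(C)(C)O[C@:8]1(C)[O:1][N:9]=[N:7][CH2:5]1`. The three-atom molecule is nitrous oxide, drawn with O1 double-bonded to N9 and N9 double-bonded to N7; N9 carries the positive charge and N7 the negative one. The other molecule is an alkene with an ether oxygen on its double bond. C5 is the bare methylene end of that double bond, with only hydrogen on it. C8, the substituted end, carries a methyl group and an oxygen that leads on to a tert-butyl group. In the same step, O1-C8 forms at the substituted carbon and N7-C5 forms at the methylene end. O1-N9 drops to a single bond, and C8-C5 drops to a single bond. The product has a new ring of five atoms. C8 now carries four different groups and is drawn as a stereocentre, and C5 now bears N7. A card (the numbers of one class's reactions, counted together) of this reaction's class rests on 32 reactions that we have computed ourselves; each is, as drawn, a 1,3-dipolar cycloaddition of nitrous oxide to an alkene; these reactions all pair nitrous oxide with N-allylmaleimide, or a monosubstituted or 1,1-disubstituted alkene; for each the path counted is the one that bonds the substituted carbon of the alkene to the oxygen end of the dipole. Measured from the separated molecules, every barrier here is an electronic energy at ωB97M-V/def2-TZVP//B3LYP-D3(BJ)/def2-SVP in the gas phase. The card's barriers: median 27.8 kcal/mol; eight in ten from 27.0 kcal/mol to 28.4 kcal/mol. Tried on its own members, each left out in turn, the median of the others misses the calculated barrier by 0.6 kcal/mol on the mean; 97% of these estimates lie within two kcal/mol. The card's estimate for this reaction, made without it, comes to 27.8 kcal/mol. Computed for this reaction itself, the barrier is 27.5 kcal/mol. Of the card's barriers eight in ten fill a range, and this one lies inside it. By 0.3 kcal/mol the estimate is too high: a miss smaller than the card's mean error, 0.6 kcal/mol. At the saddle point, O1-C8 spans 2.11 Å to 2.23 Å over the card's middle eight tenths, is estimated at 2.12 Å and calculated at 2.29 Å; N7-C5 spans 1.91 Å to 2.01 Å over the card's middle eight tenths, is estimated at 1.97 Å and calculated at 1.96 Å.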